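Four bonds change in `C[CH:9]([CH3:4])[CH:2](N)[O:1]O>>C[CH:9]([O:1]O)[CH:2](N)[CH3:4]`: C2-C4 and C9-O1 form, while C9-C4 and C2-O1 break. Which other reactions change the same bonds, and what do their barriers say about this one?

The drawings are read before that question is taken up. In the reactant `C[CH:9]([CH3:4])[CH:2](N)[O:1]O`, C9 carries the methyl carbon C4, and its neighbour C2 carries the amino group and the hydroperoxy group through O1. In the product `C[CH:9]([O:1]O)[CH:2](N)[CH3:4]`, the two substituents have changed places: C4 now stands on C2, and O1, still joined to its second oxygen, stands on C9. The bond between C9 and C2 is drawn single on both sides. The reacting atoms C2, C4, C9 and O1 form a ring of four atoms at the transition state. One molecule goes in and one molecule comes out.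

The members of the class share this much: C2-C4 and C9-O1 form, and C9-C4 and C2-O1 break, from one reactant molecule, in the RGD1 data set, computed anew at B3LYP-D3(BJ)/def2-SVP. Nothing else is shared by rule. The numbers of the class are counted over the 57 reactions of this class from the RGD1 data set that we have computed anew, each with a path of our own that joins its two ends.

An energy is now needed, and it needs a convention: what follows is electronic energy at ωB97M-V/def2-TZVP on geometries from B3LYP-D3(BJ)/def2-SVP in the gas phase wherever nothing else is named, with each barrier counted from the minimum at the reactant end of the path. How close does such a card come when it is asked about its own members? Counted over them, the result is a mean absolute error of 4.1 kcal/mol for the card's own estimate of the barrier in electronic energy (the median of the other members), each member left out in turn. The anchor itself is a median barrier of the class of 86.7 kcal/mol in electronic energy above the minimum at the reactant end of the path.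

What does the card say for the present case? Here the class card's estimate of 86.6 kcal/mol for the barrier in electronic energy above the minimum at the reactant end of the path at ωB97M-V/def2-TZVP//B3LYP-D3(BJ)/def2-SVP in the gas phase, made without this reaction, came out 3.4 kcal/mol too low. That figure is an estimate taken from other reactions. For the reaction itself, the path located between the two minima has a barrier of 90.0 kcal/mol in electronic energy above the minimum at the reactant end of the path at ωB97M-V/def2-TZVP//B3LYP-D3(BJ)/def2-SVP in the gas phase. Across the same path stands a reaction energy of 3.5 kcal/mol in electronic energy between the minima at the two ends of the path at ωB97M-V/def2-TZVP//B3LYP-D3(BJ)/def2-SVP in the gas phase.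

How do the four distances stand at the saddle point? For the new carbon-carbon bond the card offers a median C2-C4 length of 2.15 Å at the transition states of the class, between a 10th-percentile C2-C4 length of 2.06 Å and a 90th-percentile C2-C4 length of 2.33 Å. For this bond, the class card's estimate of 2.16 Å for C2-C4 at the transition state, made without this reaction, came out 0.02 Å too long. The optimised structure shows lengths of 2.14 Å for C2-C4 and 2.11 Å for C9-O1 and 2.10 Å for C9-C4 and 2.38 Å for C2-O1 at the transition state. For the other forming bond, the class card's estimate of 2.39 Å for C9-O1 at the transition state, made without this reaction, came out 0.28 Å too long. On the breaking side, the class card's estimate of 2.23 Å for C9-C4 at the transition state, made without this reaction, came out 0.13 Å too long, and the class card's estimate of 2.17 Å for C2-O1 at the transition state, made without this reaction, came out 0.21 Å too short.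

Lengths of bonds between different elements are hard to set side by side, and a second yardstick is used for progress: by bond order is meant the Wiberg bond order in the IAO basis, at B3LYP-D3(BJ)/def2-SVP. Where on the path does the transition state lie? By the calculation, the saddle point is central. Which of the two breaking bonds has gone further? By this yardstick, at the transition state, C9-C4 is less advanced than C2-O1. How do the breaking bonds stand against the forming ones? For the departing oxygen, C2-O1 is further along than C2-C4 at the transition state, and at the transition state, C9-O1 is less advanced than C2-O1. For the migrating carbon, at the transition state, C9-C4 is further along than C2-C4, and C9-C4 is further along than C9-O1 at the transition state.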